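`C/[N:7]=[N+:9](\C)[N-:3]c1ccccc1Cl.Br[C:2]#[CH:5]>>C[N:7]1[N:9](C)[N:3](c2ccccc2Cl)[CH:5]=[C:2]1Br`

`C/[N:7]=[N+:9](\C)[N-:3]c1ccccc1.Br[C:2]#[CH:5]>>C[N:7]1[N:9](C)[N:3](c2ccccc2)[CH:5]=[C:2]1Br`

As drawn, from left to right, either reaction is a 1,3-dipolar cycloaddition of an azimine to an alkyne.

In both reactions the alkyne partner is the same molecule, with bromine on C2 and hydrogen on C5, and the azimine has the same chain of three nitrogen atoms, N7, N9 and N3. N9 is the middle atom of that chain and carries a methyl group and a formal positive charge. N7, at one end, carries a second methyl group and is joined to N9 by a double bond. N3, at the other end, carries a formal negative charge and an aryl group. Two new bonds are drawn for both members: N7-C2 forms between one end of the chain and the bromine-bearing alkyne carbon, and N3-C5 forms between the other end and the hydrogen-bearing alkyne carbon. N7-N9 drops to a single bond. The triple bond C2-C5 becomes a double bond. No bond is drawn as breaking. The one group that is changed is the substituent on N3, a reacting atom that gains a bond: the 2-chlorophenyl member has a 2-chlorophenyl group there, and the phenyl member has a phenyl group. The chlorine atom stands on the ring carbon next to the one bonded to N3. Each product is neutral and holds a five-membered ring of three nitrogen atoms and two carbon atoms. In that ring, C2 keeps the bromine, C5 keeps its hydrogen, and N3 keeps the aryl group of its member.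

At 1.0 kcal/mol or less a gap counts as too close to call; each structure is the one optimised at B3LYP-D3(BJ)/def2-SVP, whatever the level of its energy; both members' barriers are counted from the separated molecules; every barrier below is an electronic energy in the gas phase. At B3LYP-D3(BJ)/def2-SVP one finds a barrier of 9.1 kcal/mol for the 2-chlorophenyl member and of 7.5 kcal/mol for the phenyl member; between the two lies a gap of 1.6 kcal/mol, the phenyl member being the lower. At B3LYP-D3(BJ)/def2-TZVP the calculation gives 13.2 kcal/mol for the 2-chlorophenyl member and 11.5 kcal/mol for the phenyl member; between the two lies a gap of 1.7 kcal/mol, the phenyl member being the lower. From B3LYP-D3(BJ)/def2-SVP to B3LYP-D3(BJ)/def2-TZVP the 2-chlorophenyl member's barrier moves by +4.1 kcal/mol and the phenyl member's by +4.0 kcal/mol; the phenyl member's barrier less the 2-chlorophenyl member's makes a gap of -1.6 kcal/mol before the change and of -1.7 kcal/mol after, a move of 0.1 kcal/mol. Among 532 counted pairs that 359 reactions of the class form, barriers move by 5.1 kcal/mol in the median, gaps by 0.6 kcal/mol, each taken without its sign; in eight of ten pairs the gap moves by 1.4 kcal/mol at most; of the 355 pairs whose gap is called at B3LYP-D3(BJ)/def2-SVP, the order is kept at B3LYP-D3(BJ)/def2-TZVP by 311, turned round by none and too close to call for 44; this pair is one of those counted. When a further pair of the class is taken up, the estimate of the gap at B3LYP-D3(BJ)/def2-TZVP is the gap at B3LYP-D3(BJ)/def2-SVP, to within 1.4 kcal/mol in eight cases of ten; a single barrier is another matter: its median move, 5.1 kcal/mol, is at least twice the gap's, 0.6 kcal/mol; what is counted is how the change of level carries through a pair, not the error of either level. This pair's gap moves by 0.1 kcal/mol, within the 1.4 kcal/mol that eight of ten keep; the phenyl member has the lower barrier at B3LYP-D3(BJ)/def2-SVP and at B3LYP-D3(BJ)/def2-TZVP alike: the order holds.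

How often such an estimate holds was counted on some computed cases of the class; for further cases it may hold less often.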